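On the left of `CC(=O)OC[C@:5]1([O:2]C)[N:3]=[N:9]1>>CC(=O)OC[C:5][O:2]C.[N:3]#[N:9]`, C5 carries a methoxy group, bound through O2, and a methylene group whose oxygen belongs to an acetate ester. N3 and N9 carry no substituents at all.

As drawn, from left to right, this step is a loss of dinitrogen from a diazirine to a carbene.

What does the ring look like as drawn? It has three atoms, one carbon and two nitrogens, joined by two carbon-nitrogen single bonds and one nitrogen-nitrogen double bond, and no atom in it bears a formal charge. The carbon is C5, and its four single bonds run to N3, N9, O2 and the methylene carbon. Each of the nitrogens, N3 and N9, is bound to C5 and to the other nitrogen.

How many molecules stand on each side? One stands on the left and two on the right: the carbene and dinitrogen.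

Which bonds break? C5-N3 breaks and C5-N9 breaks, so C5 parts from both nitrogens and the ring is gone. No bond forms between atoms that were apart on the left.

Which part of the molecule stands unchanged as drawn? The methyl group on O2, the methylene carbon and the acetate ester appear on both sides with the same connections, and none of their atoms other than O2 carries a label.

What is new on the right? C5 has two neighbours, O2 and the methylene carbon, and it is the carbene centre. N3 and N9 bear nothing but each other: the double bond of the ring has become the triple bond of a separate dinitrogen molecule.

Both barriers count from the reactant at its lowest located minimum, at B3LYP-D3(BJ)/def2-SVP, with geometries and harmonic frequencies of that level, as an ideal gas at 298.15 K and 1 atm; in this class one molecule passes through the saddle point. Added here are the changes in zero-point energy and thermal enthalpy and the entropy term, which is minus the temperature times the change in entropy. A correction of -2.7 kcal/mol leads from 26.3 kcal/mol in electronic energy to 23.6 kcal/mol in free energy. By itself the entropy term is -0.7 kcal/mol: on one molecule's way to the saddle point, translation and nearly all rotation stay as they were. Four in five of 53 counted reactions of the class show a correction from -2.8 kcal/mol to -1.3 kcal/mol, median -2.1 kcal/mol; here it lies inside that range. A margin of 0.8 kcal/mol around the electronic barrier less 2.1 kcal/mol took in at least four in five of these reactions: keep it for a further reaction. For this reaction the median correction gives 24.2 kcal/mol, the computed barrier 23.6 kcal/mol: a gap of 0.6 kcal/mol, inside the margin.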